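Take a look at the step on the board: `CC[C@@:4]1(C(C)(C)C)[CH2:8][C:1](=O)[O:5]1>>CC[C:4](C(C)(C)C)=[O:5].O=[C:1]=[CH2:8]`. Which bonds have to be made and which broken? Two bonds break, C8-C4 and O5-C1. Nothing forms between atoms that start apart. Instead, C8-C1 rises to a double bond and C4-O5 rises to a double bond.

What are the molecules? On the left you have `CC[C@@:4]1(C(C)(C)C)[CH2:8][C:1](=O)[O:5]1`, a four-membered ring made of C4, C8, C1 and O5. On the right stand two molecules, the ketone `CCC(=O)C(C)(C)C` and ketene itself, `C=C=O`. The step drawn here, read from left to right, is a [2+2] cycloreversion of a beta-lactone to a ketene and a carbonyl compound.

Now walk round the ring with me, atom by atom. Start at C4. What does it carry? An ethyl group and a tert-butyl group, besides its bonds to O5 and C8, and the drawing marks it as a stereocentre. It has no hydrogen on it. Both groups stay on C4 through the step, and in the ketone they are the two groups on the carbonyl carbon C4, whose oxygen is O5. The stereo mark is gone on the right-hand side.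

Next comes C8. What sits there? A plain methylene group: two hydrogens and no carbon substituent. It stays a methylene group and becomes the methylene end of ketene.

And C1? This is the carbonyl carbon of the ring, with its oxygen outside the ring, and that oxygen stays on it. In ketene, C1 is the middle atom, bonded to that oxygen on one side and to C8 on the other.

That leaves O5, the ring oxygen between C1 and C4. It carries no group of its own, and on the right it is the oxygen of the ketone.

So where does the alkyl substitution stand? All of it stands on C4, and the neighbouring C8 and C1 carry none. What does each product take from the ring? The ketone takes C4 and O5, and ketene takes C8 and C1.

A bond's progress is the share made of its change in Wiberg bond order from end to end of the path; the energies, electronic, in the gas phase, at B3LYP-D3(BJ)/def2-SVP, count from the minimum at the reactant end of the path. This step's barrier is 51.3 kcal/mol and its reaction energy +19.3 kcal/mol. At the saddle point C8-C4 measures 2.39 Å (bond order 0.30) and O5-C1 measures 1.64 Å (bond order 0.57). There the two breaking bonds have come 57% of their way on the mean; in its class, 143 steps computed alike, the median is 62% and eight of ten lie between 55% and 68%: this step lies inside that span. Halved at the median of their reaction energies, +25.4 kcal/mol, these steps show a median of 57% at the saddle points of the less uphill half and of 65% in the other half: in this class the bonds have come less far at the saddle points of the less uphill steps; this step is of the less uphill half. Three classes, computed alike and ordered by their median reaction energies, each with that median and, behind it, the median of how far the bonds have come at its saddle points: 118 steps of the kind a 1,3-dipolar cycloaddition of a nitrile oxide to an alkyne: -76.2 kcal/mol, 18%; 251 steps of the kind a [2+2] cycloaddition of two ketenes to a 4-alkylidene beta-lactone (the diketene type): -30.8 kcal/mol, 33%; this step's own class, 143 steps: +25.4 kcal/mol, 62%. Within 7 points of the median of this step's class: there lie eight of ten or more of its steps, and so much a next step of the class has to allow for; less far the less uphill that next step is.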